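`c1coc([C:7]([CH:6]=[CH2:2])=[O:8])c1.C1C[CH:9]=[CH:1]O1>>c1coc([C:7]2=[CH:6][CH2:2][C@@H:1]3OCC[C@@H:9]3[O:8]2)c1`

`C=C[C:7]([CH:6]=[CH2:2])=[O:8].C1C[CH:9]=[CH:1]O1>>C=C[C:7]1=[CH:6][CH2:2][C@H:1]2OCC[C@H:9]2[O:8]1`

As drawn, from left to right, either reaction is a hetero-Diels-Alder reaction of a heterodiene with an alkene.

One change separates the two structures: the group on C7 is a 2-furyl ring in the 2-furyl member and a vinyl group in the vinyl member. C7 is the carbonyl carbon of a ketone and one of the two inner carbons of the heterodiene, which runs C2, C6, C7, O8. The changed group therefore sits directly on a diene atom. C7 makes no new bond itself; its neighbour O8 does. On the other side of the ketone, both members carry the vinyl unit of C6 and C2. The partner is dihydrofuran in both: a five-membered ring with one oxygen, whose double bond C1-C9 has that ring oxygen on C1. Two bonds form, C2-C1 and O8-C9, and no bond breaks as drawn. C2-C6, C7-O8 and C1-C9 each drop to a single bond, and C6-C7 rises to a double bond. Each product has a new six-membered ring of C2, C6, C7, O8, C9 and C1, fused at C1-C9 to the five-membered ring. The 2-furyl member's product keeps its furan ring on C7, and the vinyl member's keeps its vinyl group there.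

The geometries come from B3LYP-D3(BJ)/def2-SVP for both levels; all barriers here are electronic energies in the gas phase; two barriers that lie 1.0 kcal/mol or less apart count as too close to call; the two barriers have the same kind of zero: the separated molecules. At B3LYP-D3(BJ)/def2-SVP the barrier is 18.3 kcal/mol for the 2-furyl member and 17.0 kcal/mol for the vinyl member; the vinyl member's is the lower by 1.3 kcal/mol. At B3LYP-D3(BJ)/def2-TZVP one finds a barrier of 22.3 kcal/mol for the 2-furyl member and of 20.7 kcal/mol for the vinyl member; the vinyl member's is the lower by 1.6 kcal/mol. From B3LYP-D3(BJ)/def2-SVP to B3LYP-D3(BJ)/def2-TZVP the 2-furyl member's barrier moves by +4.0 kcal/mol and the vinyl member's by +3.7 kcal/mol; the vinyl member's barrier less the 2-furyl member's makes a gap of -1.3 kcal/mol before the change and of -1.6 kcal/mol after, a move of 0.3 kcal/mol. Over 110 counted pairs, made of 138 reactions of this class, barriers move by 3.7 kcal/mol in the median, gaps by 0.3 kcal/mol, each taken without its sign; in eight of ten pairs the gap moves by 0.6 kcal/mol at most; counted over the 65 pairs whose gap is called at B3LYP-D3(BJ)/def2-SVP: the same order at B3LYP-D3(BJ)/def2-TZVP in 63, the other order in none, too close to call in 2; this pair is among those counted. Where a further pair of the class comes in, what the gap is at B3LYP-D3(BJ)/def2-SVP serves as the estimate at B3LYP-D3(BJ)/def2-TZVP, and eight of ten stay within 0.6 kcal/mol of that; a barrier by itself moves by 3.7 kcal/mol in the median, at least twice as far as a gap (0.3 kcal/mol); none of these numbers says how accurate either level is. For this pair the gap's move is 0.3 kcal/mol: within the 0.6 kcal/mol that covers eight cases of ten; the pair's order holds: the vinyl member has the lower barrier at B3LYP-D3(BJ)/def2-SVP and at B3LYP-D3(BJ)/def2-TZVP.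

How often such an estimate holds was counted on some computed cases of the class; for further cases it may hold less often.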